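Bonds to make and break, labels as in `CO[C:5](=[O:4])[CH-:2][N+:9]#[C:8]C(F)F>>CO[c:5]1[o:4][c:8](C(F)F)[n:9][cH:2]1`. The step drawn here, read from left to right, is a ring closure of a C-acyl nitrile ylide to an oxazole. One new bond is needed, C8-O4, and no bond breaks. The left side is an open chain, a neutral molecule that carries two formal charges: plus on N9, minus on C2. N9 is triply bonded to C8, and C8, the carbon end of that nitrile unit, carries a difluoromethyl group. The acyl group on C2 is a methyl ester: C5 is its carbonyl carbon, O4 its carbonyl oxygen. Read from O4 along the chain, the atoms run C5, C2, N9, C8, so the new bond from C8 to O4 closes a ring. The right side is a five-membered ring, an oxazole, with no formal charge on any atom. Its ring oxygen is O4 and its ring nitrogen is N9. Written with localised double bonds, the ring has these changes: C5-O4 drops to a single bond, C2-C5 rises to a double bond, and C8-N9 drops from a triple to a double bond. The ester's methoxy group now stands on C5 as a ring substituent. In this class one molecule becomes another; each reaction energy is the difference between the reactant and the product, each at its lowest located minimum: what the product side has, less what the reactant side has; the geometries, the harmonic frequencies and the energies all come from one level, B3LYP-D3(BJ)/def2-SVP in the gas phase. This step's reaction energy: -24.2 kcal/mol in electronic energy, -22.1 kcal/mol with zero-point energy; the correction is +2.1 kcal/mol. Every vibration keeps some energy even at absolute zero, its zero-point energy, and the correction is the change of that energy; no molecule is gained or lost here, so the correction reflects stiffer or softer vibrations, not more or fewer of them. Class aside, over 17,607 computed steps in which one molecule becomes another, none larger than 26 non-hydrogen atoms, the median correction is 0.0 kcal/mol, four in five from -0.9 kcal/mol to +1.9 kcal/mol; for a step whose class is not counted, that gives the rule by the count of molecules: the electronic reaction energy as it stands, margin 1.9 kcal/mol. Counting this class alone, 54 steps give a median correction of +2.2 kcal/mol, four in five between +1.8 kcal/mol and +2.5 kcal/mol; this step's own correction lies inside that range. On a further step of the class the estimate of the reaction energy with zero-point energy is its electronic reaction energy plus 2.2 kcal/mol, with a margin of 0.4 kcal/mol, that range's farthest reach from its median, which covers at least four in five of the counted steps; both margins are on the correction between the two kinds of energy, neither on the level's own error. This step by the count of molecules: -24.2 kcal/mol unchanged, against -22.1 kcal/mol from the calculation, a gap of 2.1 kcal/mol, outside the count's margin of 1.9 kcal/mol. The class's rule on this step: -24.2 kcal/mol plus 2.2 kcal/mol gives -22.0 kcal/mol, which lies 0.1 kcal/mol from the computed -22.1 kcal/mol, inside the class's margin of 0.4 kcal/mol; of the two the class's rule lands nearer.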